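On the left of the board we have `FC(F)(F)[C:4](=[NH:3])[O:9][CH2:5]/[CH:6]=[CH:1]/c1ccoc1`. C4 carries the trifluoromethyl group and is bonded to N3 through a double bond and to O9 through a single bond. O9 is bonded to the methylene carbon C5, C5 to C6, and C6 through a double bond to C1, and C1 carries a furan ring. On the right we write `FC(F)(F)[C:4]([NH:3][C@@H:1](c1ccoc1)[CH:6]=[CH2:5])=[O:9]`. There C4 still carries the trifluoromethyl group, with a double bond to O9, and N3 is bonded to C1. C1 keeps its furan ring and is now a stereocentre, and C6 and C5 make up a vinyl group on it.

Reading across the two drawings, N3-C1 forms and O9-C5 breaks. C4-O9 rises to a double bond, N3-C4 drops to a single bond, C5-C6 rises to a double bond and C6-C1 drops to a single bond.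

As drawn, from left to right, this step is a [3,3]-sigmatropic rearrangement of an allylic imidate to an amide (the Overman type).

The calculation optimises the saddle point and the minima on both sides at B3LYP-D3(BJ)/def2-SVP, and at that saddle point the reacting atoms form a ring of six atoms, a chair. Every other level we write up here is a single point on those structures.

So we have questions on the board. How high is the saddle point above the reactant? What is the energy of the step from end to end? How far do those numbers differ from level to level?

One convention for all that comes: unless the sentence names something else, read every energy as electronic energy at B3LYP-D3(BJ)/def2-SVP in the gas phase and every barrier as measured from the reactant at its lowest located minimum. For the climb to the saddle point, the calculation gives a barrier of 31.7 kcal/mol in electronic energy above the reactant at its lowest located minimum at B3LYP-D3(BJ)/def2-SVP in the gas phase. The step from end to end comes out with a -13.8 kcal/mol reaction energy in electronic energy between the reactant and the product, each at its lowest located minimum at B3LYP-D3(BJ)/def2-SVP in the gas phase.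

Now we take the other levels one at a time. What do the single points at M06-2X/def2-TZVP say? For the climb we write down a barrier of 40.0 kcal/mol in electronic energy above the reactant at its lowest located minimum at M06-2X/def2-TZVP//B3LYP-D3(BJ)/def2-SVP in the gas phase. The step from end to end comes out with a -11.0 kcal/mol reaction energy in electronic energy between the reactant and the product, each at its lowest located minimum at M06-2X/def2-TZVP//B3LYP-D3(BJ)/def2-SVP in the gas phase. As for the shift, going from B3LYP-D3(BJ)/def2-SVP to M06-2X/def2-TZVP//B3LYP-D3(BJ)/def2-SVP, in electronic energy in the gas phase, raises the barrier, counted from the reactant at its lowest located minimum, by 8.3 kcal/mol.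

We keep the basis set of that level and turn to ωB97X-D/def2-TZVP. What stands on the board for this one? The climb comes out as a barrier of 37.3 kcal/mol in electronic energy above the reactant at its lowest located minimum at ωB97X-D/def2-TZVP//B3LYP-D3(BJ)/def2-SVP in the gas phase. From end to end the calculation has a -14.0 kcal/mol reaction energy in electronic energy between the reactant and the product, each at its lowest located minimum at ωB97X-D/def2-TZVP//B3LYP-D3(BJ)/def2-SVP in the gas phase. In terms of the shift, going from B3LYP-D3(BJ)/def2-SVP to ωB97X-D/def2-TZVP//B3LYP-D3(BJ)/def2-SVP, in electronic energy in the gas phase, raises the barrier, counted from the reactant at its lowest located minimum, by 5.6 kcal/mol.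

Then we keep that name in front of the slash and change the basis set, which brings us to ωB97X-D/6-311+G(d,p). Here the climb comes out as a barrier of 35.6 kcal/mol in electronic energy above the reactant at its lowest located minimum at ωB97X-D/6-311+G(d,p)//B3LYP-D3(BJ)/def2-SVP in the gas phase. From end to end we write down a -15.4 kcal/mol reaction energy in electronic energy between the reactant and the product, each at its lowest located minimum at ωB97X-D/6-311+G(d,p)//B3LYP-D3(BJ)/def2-SVP in the gas phase. The shift closes our column: going from B3LYP-D3(BJ)/def2-SVP to ωB97X-D/6-311+G(d,p)//B3LYP-D3(BJ)/def2-SVP, in electronic energy in the gas phase, raises the barrier, counted from the reactant at its lowest located minimum, by 3.9 kcal/mol.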